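I start from the drawing: `C[C:7]([CH:5]=[CH2:9])=[CH2:1].C/[N:8]=[CH:4]/c1ccncc1>>C[C:7]1=[CH:5][CH2:9][C@@H:4](c2ccncc2)[N:8](C)[CH2:1]1`. On the left stand two molecules, and I read the groups atom by atom. C7 carries a methyl group and is bonded to the methylene end C1. C5 carries one hydrogen and is bonded to the other methylene end, C9. In the second molecule, N8 carries a methyl group. C4 carries a pyridine ring and one hydrogen. Now the right side. C9-C4 is a new bond. C1-N8 is a new bond. C5-C7 rises to a double bond. C9-C5 drops to a single bond, C7-C1 drops to a single bond, and C4-N8 drops to a single bond. The product is a six-membered ring containing nitrogen, and the methyl group stays on C7.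

As drawn, from left to right, this step is a hetero-Diels-Alder reaction of a diene with a heterodienophile.

The transition state is endo, and its reacting atoms form a ring of six. The saddle point and the minima on both sides were optimised at B3LYP-D3(BJ)/def2-SVP. Every other level here is a single point on those structures.

I have three questions. How high is the saddle point above the two separated molecules? How much energy separates the two sides? How far do these numbers differ from level to level?

Here the level is B3LYP-D3(BJ)/def2-SVP in the gas phase, energies are told in electronic energy and a barrier is measured from the separated molecules, save where something else is named. I begin with the level that produced the structures, and the step has a barrier of 19.4 kcal/mol above the separated molecules, in electronic energy at B3LYP-D3(BJ)/def2-SVP in the gas phase. Next I write down a reaction energy that comes to -31.9 kcal/mol between the separate, relaxed molecules of the two sides, in electronic energy at B3LYP-D3(BJ)/def2-SVP in the gas phase.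

Now the single points. The next two levels share one functional and differ in basis set, and I take them one after the other.

I take ωB97X-D/6-311+G(d,p) now. The step has a barrier of 25.3 kcal/mol above the separated molecules, in electronic energy at ωB97X-D/6-311+G(d,p)//B3LYP-D3(BJ)/def2-SVP in the gas phase. Beside it I write a reaction energy that comes to -34.4 kcal/mol between the separate, relaxed molecules of the two sides, in electronic energy at ωB97X-D/6-311+G(d,p)//B3LYP-D3(BJ)/def2-SVP in the gas phase. What is the shift against the starting level? Going from B3LYP-D3(BJ)/def2-SVP to ωB97X-D/6-311+G(d,p)//B3LYP-D3(BJ)/def2-SVP, in electronic energy in the gas phase, raises the barrier, counted from the separated molecules, by 5.9 kcal/mol.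

On to the last level, ωB97X-D/def2-TZVP. The step has a barrier of 27.1 kcal/mol above the separated molecules, in electronic energy at ωB97X-D/def2-TZVP//B3LYP-D3(BJ)/def2-SVP in the gas phase. Beside it I write a reaction energy that comes to -32.7 kcal/mol between the separate, relaxed molecules of the two sides, in electronic energy at ωB97X-D/def2-TZVP//B3LYP-D3(BJ)/def2-SVP in the gas phase. I ask the same question of the shift. Going from B3LYP-D3(BJ)/def2-SVP to ωB97X-D/def2-TZVP//B3LYP-D3(BJ)/def2-SVP, in electronic energy in the gas phase, raises the barrier, counted from the separated molecules, by 7.7 kcal/mol.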